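Three bonds must be made or broken in `O=[C:7]([N:9]=[N+:2]=[N-:5])[C:4]1(c2ccc(Cl)cc2)CC1>>[N:5]#[N:2].O=[C:7]=[N:9][C:4]1(c2ccc(Cl)cc2)CC1`: C4-N9 forms, while C4-C7 and N9-N2 break. C7-N9 rises to a double bond in the same step, and N2-N5 becomes the triple bond of the nitrogen molecule that leaves. The step drawn here, read from left to right, is a Curtius rearrangement. The reactant carries a three-membered carbon ring, and one ring carbon bears both the carbonyl group and a para-chlorophenyl group. That carbon is C4. In the isocyanate `O=[C:7]=[N:9][C:4]1(c2ccc(Cl)cc2)CC1`, C4 is bonded to N9, and C7 keeps its oxygen.

All of this passes through one saddle point. How high does it stand? Which number is meant when the barrier of this step is quoted, and how far apart do the numbers lie when the kind of energy or the level of theory changes?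

Energies are given in electronic energy at ωB97M-V/def2-TZVP//B3LYP-D3(BJ)/def2-SVP in the gas phase, unless something else is named, and a barrier is counted from the reactant at its lowest located minimum. On that convention the step has a barrier in electronic energy above the reactant at its lowest located minimum at ωB97M-V/def2-TZVP//B3LYP-D3(BJ)/def2-SVP in the gas phase that comes to 30.5 kcal/mol.

The first term to bring in is a vibrational one. Zero-point energy is the vibrational energy that a molecule keeps even in its vibrational ground state. With that term included, the step has a barrier in electronic energy with zero-point energy above the reactant at its lowest located minimum at ωB97M-V/def2-TZVP//B3LYP-D3(BJ)/def2-SVP in the gas phase that comes to 27.5 kcal/mol. Enthalpy comes next, and here the calculation finds a barrier in enthalpy above the reactant at its lowest located minimum at ωB97M-V/def2-TZVP//B3LYP-D3(BJ)/def2-SVP in the gas phase that comes to 28.0 kcal/mol. The step in free energy shows a barrier in free energy (harmonic, 1 atm) above the reactant at its lowest located minimum at ωB97M-V/def2-TZVP//B3LYP-D3(BJ)/def2-SVP in the gas phase that comes to 26.9 kcal/mol. A separate treatment of the low modes leaves the step with a barrier in free energy (low modes after Grimme, 1 atm) above the reactant at its lowest located minimum at ωB97M-V/def2-TZVP//B3LYP-D3(BJ)/def2-SVP in the gas phase that comes to 27.0 kcal/mol. The standard state is the last choice to examine, and the step then has a barrier in free energy (harmonic, 1 M) above the reactant at its lowest located minimum at ωB97M-V/def2-TZVP//B3LYP-D3(BJ)/def2-SVP in the gas phase that comes to 26.9 kcal/mol. With the low modes treated separately as well, the calculation yields a barrier in free energy (low modes after Grimme, 1 M) above the reactant at its lowest located minimum at ωB97M-V/def2-TZVP//B3LYP-D3(BJ)/def2-SVP in the gas phase that comes to 27.0 kcal/mol.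

The same kinds of energy can also be read as shifts at the level of the geometry. For zero-point energy, going from electronic energy to electronic energy with zero-point energy at B3LYP-D3(BJ)/def2-SVP in the gas phase lowers the barrier, counted from the reactant at its lowest located minimum, by 3.0 kcal/mol. For free energy, going from electronic energy to free energy (harmonic, 1 atm) at B3LYP-D3(BJ)/def2-SVP in the gas phase lowers the barrier, counted from the reactant at its lowest located minimum, by 3.6 kcal/mol.

Now return to the bare electronic energy, keep the geometries fixed and change only the level. With the saddle point and the minima on both sides kept as optimised at B3LYP-D3(BJ)/def2-SVP, the barrier in electronic energy above the reactant at its lowest located minimum in the gas phase comes to 38.1 kcal/mol at B3LYP-D3(BJ)/def2-SVP, 32.9 kcal/mol at M06-2X/6-311+G(d,p), 34.3 kcal/mol at M06-2X/def2-TZVP, 35.6 kcal/mol at ωB97X-D/def2-TZVP and 30.5 kcal/mol at ωB97M-V/def2-TZVP. Read as a shift against the level of the geometry, going from B3LYP-D3(BJ)/def2-SVP to M06-2X/6-311+G(d,p)//B3LYP-D3(BJ)/def2-SVP, in electronic energy in the gas phase, lowers the barrier, counted from the reactant at its lowest located minimum, by 5.2 kcal/mol. Likewise, going from B3LYP-D3(BJ)/def2-SVP to M06-2X/def2-TZVP//B3LYP-D3(BJ)/def2-SVP, in electronic energy in the gas phase, lowers the barrier, counted from the reactant at its lowest located minimum, by 3.8 kcal/mol. The third such comparison is that going from B3LYP-D3(BJ)/def2-SVP to ωB97X-D/def2-TZVP//B3LYP-D3(BJ)/def2-SVP, in electronic energy in the gas phase, lowers the barrier, counted from the reactant at its lowest located minimum, by 2.6 kcal/mol.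

The step has a reaction energy of -52.5 kcal/mol in electronic energy between the minima at the two ends of the path at ωB97M-V/def2-TZVP//B3LYP-D3(BJ)/def2-SVP in the gas phase. The calculation also finds a reaction energy of -44.7 kcal/mol in electronic energy between the minima at the two ends of the path at B3LYP-D3(BJ)/def2-SVP in the gas phase.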